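What could the forecaster see, and what was hidden from it? It saw the two drawn structures, the list of changing bonds, and the setting of the calculation; it saw no number at all. The reactant is `C=[CH:5][CH:8](C(C)O[CH:9]=[O:2])[OH:7]` and the product is `C=[CH:5][CH:9](OC(C)[CH:8]=[O:7])[OH:2]`. Reading the drawings side by side, anyone can say what has to change. C5, the inner carbon of the vinyl group, is bonded to C8 in the reactant and to C9 in the product: C8-C5 breaks and C9-C5 forms. H7 sits on O7 in the reactant and on O2 in the product: O7-H7 breaks and O2-H7 forms. C8-O7 rises to a double bond, and C9-O2 drops to a single bond. The six reacting atoms make up a ring at the saddle point.

How high a barrier would one guess from that alone? The forecaster reasoned that the carbon-carbon bond to be given up is strong. It thought that the migrating carbon would carry some negative charge, which that carbon's own double bond should steady only slightly. The forecaster judged the formate carbon a fair acceptor, and it expected the protonation of the carbonyl oxygen to help the addition. The forecaster concluded that the barrier should be high but not prohibitive for a rearrangement within one molecule.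

Where would the saddle point lie between the two sides? The forecaster assumed that trading an alcohol and an ester for an aldehyde and a hemiacetal should cost or yield almost nothing. From that it inferred that the transition state should be central, and that the two carbon-carbon distances would be alike and clearly stretched.

Before any number can be weighed, one has to know whose it is and of what kind.

The saddle point and the energies are the RGD1 data set's: electronic energies at B3LYP-D3/TZVP in the gas phase, each side as the set optimised it. The set assigned the saddle point to this reaction with a trained classifier and reports no path followed from it at a DFT level. Bond orders (Wiberg, IAO basis) and IAO charges are ours, at B3LYP-D3(BJ)/def2-SVP on the set's geometries.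

What has to be known about the geometry is the set of four distances around C5 and H7. The saddle point shows lengths of 1.82 Å for C9-C5 and 1.14 Å for O2-H7 and 1.79 Å for C8-C5 and 1.29 Å for O7-H7 at the transition state. Distances alone say nothing on how strongly the atoms are tied, and the bond orders speak to that: the calculation gives C9-C5 with a bond order of 0.58 and C8-C5 with a bond order of 0.61. For the two bonds to hydrogen it gives O2-H7 with a bond order of 0.50 and O7-H7 with a bond order of 0.37. The two carbon-oxygen bonds belong to the same picture, with C8-O7 with a bond order of 1.30 and C9-O2 with a bond order of 1.26.

Does the migrating carbon carry negative charge there? The calculation finds C5 with a charge of -0.20 e, between C8 with a charge of 0.15 e and C9 with a charge of 0.34 e.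

How much of its change has each bond made? On the shares: C9-C5 has made 59% of its change in bond order, and C8-C5 has made 39% of its change in bond order. Across the four bonds, on average the four forming and breaking bonds stand at 54% of their change in bond order. As a measure of evenness the calculation gives a synchronicity of 0.91 at the transition state.

Now the energies. The calculation gives a 62.0 kcal/mol barrier above the reactant. For the balance of the two sides it gives a reaction energy that comes to 14.3 kcal/mol. At this level the reaction is more uphill than the forecaster assumed. The way back has a reverse barrier of 47.7 kcal/mol above the product.

That leaves the four items to be checked one at a time. On the forming carbon-carbon bond: the blind forecast of 2.15 Å for C9-C5 at the transition state came out 0.33 Å too long. On the breaking one: the forecast of 2.10 Å for C8-C5 came out 0.31 Å too long. On the place of the saddle point: the blind forecast that the transition state would be central holds: the transition state is central. On the height: the blind forecast of 45.0 kcal/mol for the barrier came out 17.0 kcal/mol too low.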